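What does it cost in energy to join the isopropyl radical to this substrate? The step as drawn is `C12[C@@H](CC(=O)C=2C)[C@H](CC[C@@H]([C:5](C(=O)NCc2nnn(c2)Cc2cc(Cl)ccc2)=[CH2:8])C1)C.C[CH:4]C>>O=C([C:5]([C@@H]1CC[C@H](C)[C@H]2C(C1)=C(C(=O)C2)C)[CH2:8][CH:4](C)C)NCc1cn(Cc2cccc(c2)Cl)nn1`.

In kind, the step is an addition of a carbon radical to the methylene carbon of an alkene that bears a carbonyl group.

C4 is the radical carbon, and it carries two methyl groups. C8 is a methylene carbon, double-bonded to C5 and bearing only hydrogens besides. C5 carries the amide carbonyl group and a ring carbon. The substrate's ring system joins a seven-membered ring to a five-membered ring that holds a ketone. The amide nitrogen carries a side chain with a triazole ring and a chlorinated benzene ring.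

Comparing the two sides of the drawing, one bond forms, C8-C4, and none breaks. C8-C5 drops to a single bond, and the product has its unpaired electron on C5, next to the carbonyl group.

How close do C8 and C4 stand at the transition state? How long is C8-C5 there? The alkene carbons show C8-C5 measuring 1.33 Å at the start of the path. Next come a C8-C5 distance of 1.36 Å in the transition state, beside C8-C4 of length 2.29 Å at the transition state. The two single bonds appear as a C8-C4 distance of 1.55 Å in the path's last minimum and a C8-C5 distance of 1.50 Å at the path's product end.

Now the cost itself. For the energies, counting starts at the complex of both partners, in gas-phase free energy (1 atm, 298 K, low modes after Grimme).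

OrbMol v2 (a neural network potential) yielded coordinates and energies.

The addition faces a barrier that comes to 11.1 kcal/mol. One arrangement and conformer of the partners was followed, and a lower one is not ruled out.

And where does the step come to rest in energy? The calculation puts it at a reaction energy of -16.4 kcal/mol from start to end of the path. The potential approximates ωB97M-V with def2-TZVPD.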